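Notes to self, structures before numbers. The step as drawn: `c1(c(NCC(=O)N)c[n:1]n(-c2ccccc2)c1=O)Br.C(=C)[CH2:3][Br:5]>>NC(=O)CNc1c(c(n(-c2ccccc2)[n+:1](c1)[CH2:3]C=C)=O)Br.[Br-:5]`. In the substrate N1 is a ring nitrogen that carries no group of its own; one neighbour is the ring nitrogen bearing the phenyl group, the other a ring carbon bearing hydrogen. The next ring carbon holds the side chain with the primary amide, and the carbon beside it holds a bromine that plays no part in the bonds that change. In the allyl bromide C3 is the methylene carbon, bonded to Br5 and to the vinyl group. Two bonds change: N1-C3 forms, C3-Br5 breaks. In the product N1 has a formal positive charge and Br5 is a bromide ion. The step is a halide displacement at carbon by the ring nitrogen of a pyridine-type ring.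

What I want to pin down: how high is the barrier, and which of its several numbers do I mean when I write one down? Which kind of energy, and counted from where? Convention for these notes: gas-phase electronic energy is meant, counted from the separate molecules, except where stated. Both energies and geometries were obtained with OrbMol v2, a neural network potential.

On that footing this step carries a 35.7 kcal/mol barrier, in electronic energy, above the separated molecules. Now the kind of energy. Low modes after Grimme: each vibration's entropy is placed between that of a harmonic oscillator and that of a free rotor, the softer the vibration the closer to the rotor, while zero-point energy and enthalpy stay harmonic. In free energy the same saddle point carries a 49.6 kcal/mol barrier, in free energy (Grimme's treatment of low modes, at 298 K and 1 atm), above the isolated molecules. Set side by side, on the scale of free energy, the barrier from the separate molecules stands 13.9 kcal/mol above its value in electronic energy. The barrier is that of a single initial conformer.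

Now the other question, the zero. Swapping it, the step carries a 42.4 kcal/mol barrier, in electronic energy, above the partners' complex. Between the two zeros, the electronic barrier is 6.7 kcal/mol higher from the partners' complex than from the isolated molecules. In free energy, that second zero gives the step a 43.1 kcal/mol barrier, in free energy, above the two partners' complex. The potential aims to copy ωB97M-V/def2-TZVPD.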